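`CO[C:8](C)=[C:3]=O.C[C:2]1=[CH:1]C1`

Two molecules, one new four-membered ring. The forecaster thought at once of a ketene adding across a cyclopropene double bond. It reasoned that the central ketene carbon C3 would bond to C1, the alkene carbon that carries only a hydrogen. It expected the second bond, C8-C2, to trail at a long distance. The forecaster argued that the methyl group on C2 should help that carbon to bear positive charge. It reasoned that the methoxy and methyl groups on C8 would support positive charge there too, which is probably mistaken, since attack at C3 should make C8 enolate-like rather than cationic. The forecaster pictured C3-C1 as short at the saddle point and C8-C2 as long. It thought that the groups on C8 would press against the methyl group on C2 and should push C8-C2 further out. The forecaster judged the cyclopropene a reactive alkene, and it expected that to keep the barrier down. It assumed that the groups on C8 would add something back to the barrier. It reasoned that the step should release much free energy, and it inferred that the transition state would be early.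

Now I go through it myself, item by item. Names before anything else: partner A is `CO[C:8](C)=[C:3]=O`, which bears C3 and C8, and partner B is `C[C:2]1=[CH:1]C1`, which bears C1 and C2. I read the drawn structures. C8 carries a methoxy group and a methyl group. C3 carries the carbonyl oxygen. C1 and C2 share the double bond of a three-membered ring. Two bonds form: C3-C1 forms and C8-C2 forms. In the drawing, C8-C3 drops to a single bond, and C1-C2 drops to a single bond as well. The product keeps the three-membered ring and fuses a four-membered ring onto it.

Geometry is my opening question. How close are the carbons at the saddle point? I start with the carbonyl end, where the optimised structure has C3-C1 measuring 1.89 Å at the transition state. On this distance, the forecast of 2.05 Å for C3-C1 came out 0.16 Å too long. Then the other pair of carbons. The same structure shows C8-C2 measuring 3.02 Å. The forecast of 2.85 Å for C8-C2 came out 0.17 Å too short.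

Distances are one thing. I also want to know what the electrons are doing. A convention is needed for that: bond orders are Wiberg bond orders in the IAO basis and charges are IAO charges, at B3LYP-D3(BJ)/def2-SVP. With it in hand, the bond order of C8-C2 at the transition state, 0.10, is smaller than that of C3-C1, 0.43. Does charge pass between the two molecules? I find that partner A has taken up 0.25 e of charge at the transition state. What does the path look like as a whole? Here the path runs in two stages through a single transition state, with no minimum between them.

How far along does the saddle point sit? I take the bonds one at a time: C3-C1 stands at 42% of its change in bond order at the transition state, and C8-C2 stands at 11% of its change in bond order. As a single figure, on average the two forming bonds stand at 27% of their change in bond order. Regarding its place on the path, the blind forecast that the transition state would be early holds: the saddle point is early.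

Energies remain. I fix the convention before I quote anything: energies are given in free energy (low modes after Grimme, 1 M) at ωB97M-V/def2-TZVP//B3LYP-D3(BJ)/def2-SVP in the gas phase, unless something else is named, and a barrier is counted from the complex of the two partners. The far side of the path comes with a reaction energy in free energy (low modes after Grimme, 1 M) between the minima at the two ends of the path at ωB97M-V/def2-TZVP//B3LYP-D3(BJ)/def2-SVP in the gas phase that comes to -53.9 kcal/mol. What does it cost to bend each molecule into its shape at the saddle point? The split says that the electronic distortion energy of partner A at B3LYP-D3(BJ)/def2-SVP in the gas phase, 21.0 kcal/mol, is larger than that of partner B, 7.1 kcal/mol. Against that stands an electronic interaction energy of -19.1 kcal/mol between the two distorted partners at the transition state at B3LYP-D3(BJ)/def2-SVP in the gas phase.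

Now the height itself. The calculation arrives at a barrier of 19.5 kcal/mol in free energy (low modes after Grimme, 1 M) above the complex of the two partners at ωB97M-V/def2-TZVP//B3LYP-D3(BJ)/def2-SVP in the gas phase. For the height, the blind forecast of 14.0 kcal/mol for the barrier in free energy (low modes after Grimme, 1 M) above the complex of the two partners at ωB97M-V/def2-TZVP//B3LYP-D3(BJ)/def2-SVP in the gas phase came out 5.5 kcal/mol too low.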